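`Br[C:9]#[N+:7][O-:3].C[C:5](Oc1ccccc1)=[CH2:4]`

The ring of atoms in which the bonds change has five members at the saddle point, C9, N7, O3, C5 and C4, and it belongs to this step: `Br[C:9]#[N+:7][O-:3].C[C:5](Oc1ccccc1)=[CH2:4]>>C[C@@:5]1(Oc2ccccc2)[O:3][N:7]=[C:9](Br)[CH2:4]1`.

As drawn, from left to right, this step is a 1,3-dipolar cycloaddition of a nitrile oxide to an alkene.

What do the two molecules bring to that ring? In `[O-:3][N+:7]#[C:9]Br`, bromine sits on C9, and C9 is triply bonded to N7, which bears the positive charge. N7 is singly bonded to O3, which bears the negative charge. In `[CH2:4]=[C:5](C)Oc1ccccc1`, the carbon-carbon double bond is C4-C5: C4 is a methylene end, while C5 carries a methyl group and a phenoxy group.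

Which bonds must change? Two bonds form: C9-C4 joins the methylene end to the bromine-bearing carbon, and O3-C5 joins the anionic oxygen to the carbon with the phenoxy group. C4-C5 drops to a single bond. In `C[C@:5]1(Oc2ccccc2)[CH2:4][C:9](Br)=[N:7][O:3]1`, C9 and N7 are joined by a double bond, and bromine stays on C9.

Where was the geometry found? The saddle point and the minima on both sides were optimised at B3LYP-D3(BJ)/def2-SVP, and every other level here is a single point on those structures. That leaves three open questions. What does each other level do to the barrier? What barrier does each level give? What reaction energy does each level give?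

Unless something else is named, an energy here is an electronic energy at B3LYP-D3(BJ)/def2-SVP in the gas phase and a barrier is counted from the separated molecules.

Take the shifts before the barriers. The opening level keeps the functional of the geometry and changes the basis set. With B3LYP-D3(BJ)/def2-SVP as the reference, B3LYP-D3(BJ)/6-31G(d)//B3LYP-D3(BJ)/def2-SVP gives a barrier, counted from the separated molecules, that is 2.6 kcal/mol lower, in electronic energy in the gas phase.

The next level keeps that basis set and takes another functional. With B3LYP-D3(BJ)/def2-SVP as the reference, M06-2X/6-31G(d)//B3LYP-D3(BJ)/def2-SVP gives a barrier, counted from the separated molecules, that is 4.1 kcal/mol higher, in electronic energy in the gas phase.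

The one after it keeps that functional and takes another basis set. With B3LYP-D3(BJ)/def2-SVP as the reference, M06-2X/def2-TZVP//B3LYP-D3(BJ)/def2-SVP gives a barrier, counted from the separated molecules, that is 8.8 kcal/mol higher, in electronic energy in the gas phase.

A third functional comes with the same basis set. With B3LYP-D3(BJ)/def2-SVP as the reference, PBE0-D3(BJ)/def2-TZVP//B3LYP-D3(BJ)/def2-SVP gives a barrier, counted from the separated molecules, that is 3.5 kcal/mol higher, in electronic energy in the gas phase.

The final level returns to the basis set of the geometry, with a fourth functional. With B3LYP-D3(BJ)/def2-SVP as the reference, ωB97X-D/def2-SVP//B3LYP-D3(BJ)/def2-SVP gives a barrier, counted from the separated molecules, that is 4.9 kcal/mol higher, in electronic energy in the gas phase.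

How high, then, is the barrier at each level? The reference stands at a barrier of 2.7 kcal/mol in electronic energy above the separated molecules at B3LYP-D3(BJ)/def2-SVP in the gas phase.

For the opening level of the series, the calculation has a barrier of 0.1 kcal/mol in electronic energy above the separated molecules at B3LYP-D3(BJ)/6-31G(d)//B3LYP-D3(BJ)/def2-SVP in the gas phase and a barrier of 7.6 kcal/mol in electronic energy above the complex of the two partners at B3LYP-D3(BJ)/6-31G(d)//B3LYP-D3(BJ)/def2-SVP in the gas phase. The depth of the complex is no sharp number here: in a double-zeta basis close partners borrow each other's basis functions, and that lowers both the complex and the transition state by a few kcal/mol against the separated molecules.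

The series continues in the same order. Next stands a barrier of 6.8 kcal/mol in electronic energy above the separated molecules at M06-2X/6-31G(d)//B3LYP-D3(BJ)/def2-SVP in the gas phase. Then comes a barrier of 11.5 kcal/mol in electronic energy above the separated molecules at M06-2X/def2-TZVP//B3LYP-D3(BJ)/def2-SVP in the gas phase. The third functional brings a barrier of 6.2 kcal/mol in electronic energy above the separated molecules at PBE0-D3(BJ)/def2-TZVP//B3LYP-D3(BJ)/def2-SVP in the gas phase. The series closes with a barrier of 7.6 kcal/mol in electronic energy above the separated molecules at ωB97X-D/def2-SVP//B3LYP-D3(BJ)/def2-SVP in the gas phase.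

Now the reaction energies, taken in the same order. The reference stands at a reaction energy of -55.2 kcal/mol in electronic energy between the separate, relaxed molecules of the two sides at B3LYP-D3(BJ)/def2-SVP in the gas phase. Next comes a reaction energy of -61.5 kcal/mol in electronic energy between the separate, relaxed molecules of the two sides at B3LYP-D3(BJ)/6-31G(d)//B3LYP-D3(BJ)/def2-SVP in the gas phase. The calculation then has a reaction energy of -67.5 kcal/mol in electronic energy between the separate, relaxed molecules of the two sides at M06-2X/6-31G(d)//B3LYP-D3(BJ)/def2-SVP in the gas phase. After it stands a reaction energy of -57.9 kcal/mol in electronic energy between the separate, relaxed molecules of the two sides at M06-2X/def2-TZVP//B3LYP-D3(BJ)/def2-SVP in the gas phase. The third functional brings a reaction energy of -58.8 kcal/mol in electronic energy between the separate, relaxed molecules of the two sides at PBE0-D3(BJ)/def2-TZVP//B3LYP-D3(BJ)/def2-SVP in the gas phase. The series closes with a reaction energy of -60.9 kcal/mol in electronic energy between the separate, relaxed molecules of the two sides at ωB97X-D/def2-SVP//B3LYP-D3(BJ)/def2-SVP in the gas phase.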